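The bonds to be made and broken can be read from `C[S@@:8]([CH2:2][CH3:3])=[N:6]S(=O)(=O)c1ccoc1>>[CH2:3]=[CH2:2].C[S:8][NH:6]S(=O)(=O)c1ccoc1`. H3-N6 forms. H3-C3 breaks. C2-S8 breaks. C3-C2 rises to a double bond, and S8-N6 drops to a single bond. Five atoms take part: N6, S8, C2, C3 and H3. C3 carries H3 in the reactant and C2 is the carbon joined to S8, so the ethyl chain on the sulfur is the part that leaves as `[CH2:3]=[CH2:2]`. On the product side, in `C[S:8][NH:6]S(=O)(=O)c1ccoc1`, N6 carries the former H3, S8 and the sulfonyl group, while S8 keeps its methyl group.

The step drawn here, read from left to right, is a syn elimination of a sulfilimine over five centres, the nitrogen taking the beta hydrogen, giving an alkene and a sulfenamide.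

Where do the structures of this step come from? The saddle point and the minima on both sides were optimised at B3LYP-D3(BJ)/def2-SVP in gas phase, and each further level named below is a single point on those structures. Three questions stay open. How high is the barrier at each level, what reaction energy goes with each level, and how far does each barrier stand from the one at the level of the optimisation?

The barrier comes first. Here the level is B3LYP-D3(BJ)/def2-SVP in the gas phase, energies are told in electronic energy and a barrier is measured from the reactant at its lowest located minimum, save where something else is named. The optimised structures themselves carry a 22.4 kcal/mol barrier in electronic energy above the reactant at its lowest located minimum at B3LYP-D3(BJ)/def2-SVP in the gas phase. The first single point yields a 22.6 kcal/mol barrier in electronic energy above the reactant at its lowest located minimum at B3LYP/def2-SVP//B3LYP-D3(BJ)/def2-SVP in the gas phase. The second shows a 26.0 kcal/mol barrier in electronic energy above the reactant at its lowest located minimum at B3LYP/6-31G(d)//B3LYP-D3(BJ)/def2-SVP in the gas phase. The third comes to a 24.8 kcal/mol barrier in electronic energy above the reactant at its lowest located minimum at PBE0-D3(BJ)/def2-SVP//B3LYP-D3(BJ)/def2-SVP in the gas phase. The fourth has a 30.8 kcal/mol barrier in electronic energy above the reactant at its lowest located minimum at PBE0-D3(BJ)/def2-TZVP//B3LYP-D3(BJ)/def2-SVP in the gas phase. The fifth stands at a 33.0 kcal/mol barrier in electronic energy above the reactant at its lowest located minimum at M06-2X/def2-TZVP//B3LYP-D3(BJ)/def2-SVP in the gas phase.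

Now the reaction energies, taken in the same sequence. The calculation opens with a -0.1 kcal/mol reaction energy in electronic energy between the separate, relaxed molecules of the two sides at B3LYP-D3(BJ)/def2-SVP in the gas phase. The first single point yields a -5.9 kcal/mol reaction energy in electronic energy between the separate, relaxed molecules of the two sides at B3LYP/def2-SVP//B3LYP-D3(BJ)/def2-SVP in the gas phase. The second shows a -2.1 kcal/mol reaction energy in electronic energy between the separate, relaxed molecules of the two sides at B3LYP/6-31G(d)//B3LYP-D3(BJ)/def2-SVP in the gas phase. The third comes to a 4.9 kcal/mol reaction energy in electronic energy between the separate, relaxed molecules of the two sides at PBE0-D3(BJ)/def2-SVP//B3LYP-D3(BJ)/def2-SVP in the gas phase. The fourth has a 10.8 kcal/mol reaction energy in electronic energy between the separate, relaxed molecules of the two sides at PBE0-D3(BJ)/def2-TZVP//B3LYP-D3(BJ)/def2-SVP in the gas phase. The fifth stands at a 4.7 kcal/mol reaction energy in electronic energy between the separate, relaxed molecules of the two sides at M06-2X/def2-TZVP//B3LYP-D3(BJ)/def2-SVP in the gas phase.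

That leaves the distance of each single point from the optimisation's own barrier. For the first, from B3LYP-D3(BJ)/def2-SVP to B3LYP/def2-SVP//B3LYP-D3(BJ)/def2-SVP the barrier, counted from the reactant at its lowest located minimum, moves by 0.2 kcal/mol: the two values count as about the same; both barriers are in electronic energy in the gas phase. For the second, from B3LYP-D3(BJ)/def2-SVP to B3LYP/6-31G(d)//B3LYP-D3(BJ)/def2-SVP the barrier, counted from the reactant at its lowest located minimum, rises by 3.6 kcal/mol; both barriers are in electronic energy in the gas phase. For the third, from B3LYP-D3(BJ)/def2-SVP to PBE0-D3(BJ)/def2-SVP//B3LYP-D3(BJ)/def2-SVP the barrier, counted from the reactant at its lowest located minimum, rises by 2.4 kcal/mol; both barriers are in electronic energy in the gas phase. For the fourth, from B3LYP-D3(BJ)/def2-SVP to PBE0-D3(BJ)/def2-TZVP//B3LYP-D3(BJ)/def2-SVP the barrier, counted from the reactant at its lowest located minimum, rises by 8.4 kcal/mol; both barriers are in electronic energy in the gas phase. For the fifth, from B3LYP-D3(BJ)/def2-SVP to M06-2X/def2-TZVP//B3LYP-D3(BJ)/def2-SVP the barrier, counted from the reactant at its lowest located minimum, rises by 10.6 kcal/mol; both barriers are in electronic energy in the gas phase.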